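Begin at the reactant end of the path, before any bond has started to change. The step as drawn is `CC(=O)c1ccc(-c2ccc(-[c:1]3[n:3][s:7][c:6](=O)[o:9]3)o2)cc1>>CC(=O)c1ccc(-c2ccc([C:1]#[N+:3][S-:7])o2)cc1.O=[C:6]=[O:9]`. The step drawn here, read from left to right, is a loss of carbon dioxide from a 1,3,4-oxathiazol-2-one to a nitrile sulfide.

Look at the left-hand side. What do you have there? One molecule, `CC(=O)c1ccc(-c2ccc(-[c:1]3[n:3][s:7][c:6](=O)[o:9]3)o2)cc1`, a chain of three rings joined by single bonds. At one end sits a benzene ring with an acetyl group, and the carbon opposite that group is joined to a furan. The furan bears the third ring on its other carbon next to the furan oxygen, and this third ring is where the step takes place. Read it round: C1, N3, S7, C6, O9, then back to C1. That makes a five-membered ring of two carbons and three heteroatoms.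

What does each of these atoms carry? C1 has its two ring neighbours, N3 and O9, and the furan carbon as its one substituent. C6 lies between S7 and O9 and carries a carbonyl oxygen outside the ring. N3, S7 and O9 carry no substituent at all. So the ring has two outside attachments, the furan on C1 and the carbonyl oxygen on C6.

Now the right-hand side, where you find two molecules, `CC(=O)c1ccc(-c2ccc([C:1]#[N+:3][S-:7])o2)cc1` and `O=[C:6]=[O:9]`. In the first, the acetyl group, the benzene ring and the furan come through as they were. The furan carbon now stands on an open chain of C1, N3 and S7, drawn with a triple bond from C1 to N3, a positive charge on N3 and a negative charge on S7. The second is carbon dioxide, made of C6, O9 and the old carbonyl oxygen.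

Which bonds have to change? Two bonds break, C1-O9 and S7-C6, and with both gone the ring is open and carbon dioxide can leave. Nitrogen and sulfur stay joined, and no new bond forms between atoms that started apart. C1-N3 rises to the triple bond of the product. C6-O9 rises to a double bond, matching the carbonyl bond already on C6.

Counted from the minimum at the reactant end of the path, the energies are electronic, at B3LYP-D3(BJ)/def2-SVP in the gas phase; how far a bond has come is measured by the share made of its change in Wiberg bond order from end to end of the path. The barrier comes to 35.3 kcal/mol, the reaction energy to +7.7 kcal/mol. The saddle point in numbers: C1-O9 2.03 Å (bond order 0.28) and S7-C6 2.22 Å (bond order 0.51). There the two breaking bonds have come 62% of their way on the mean; in its class, 44 steps computed alike, the median is 62% and eight of ten lie between 61% and 63%: this step lies at that median. Of these steps the half with a reaction energy of +8.6 kcal/mol or under has its saddle points at a median of 62%, the other half at 62%: within a point of each other: in this class the two halves do not part; this step is of the less uphill half. Three classes computed alike, in the order of their median reaction energies, each with that median and with the median of how far the bonds have come at its saddle points: 196 steps of the kind a retro-Diels-Alder loss of dinitrogen from the bicyclic adduct of an azine and an alkene: -35.2 kcal/mol, 39%; 66 steps of the kind a transfer of two hydrogens from formic acid to a carbonyl group, drawn as one step: -17.7 kcal/mol, 42%; this step's own class, 44 steps: +8.6 kcal/mol, 62%. In 100 of every 100 steps of this step's class the bond that stands in C1-O9's place is further along at the saddle point than the one in S7-C6's, in 0 the other way round; in 0 the two are level or no call can be made; in this step C1-O9 is the further along. A next step of this step's class has one point to allow for around the class's median: eight of ten or more of its steps keep within that. With the geometries unchanged, a better level, ωB97M-V/def2-TZVP, gives this step a barrier of 43.7 kcal/mol. For steps of this kind ωB97M-V/def2-TZVP puts the reaction energy about 9 kcal/mol higher than B3LYP-D3(BJ)/def2-SVP does, which would make it about +17 kcal/mol for this step. At ωB97M-V/def2-TZVP the median reaction energy for this step's class would be about +18 kcal/mol in place of +8.6 kcal/mol.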